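`Brc1ccc(-c2cccc[c:4]2[N+:9]#[C-:7])cc1`

Two bonds at C4 have to change: C4-C7 forms and C4-N9 breaks. The step drawn here, read from left to right, is a rearrangement of an isocyanide to a nitrile. The whole reaction is drawn as `Brc1ccc(-c2cccc[c:4]2[N+:9]#[C-:7])cc1>>Brc1ccc(-c2cccc[c:4]2[C:7]#[N:9])cc1`.

What do the two structures show? The reactant, `Brc1ccc(-c2cccc[c:4]2[N+:9]#[C-:7])cc1`, holds two benzene rings joined by a single bond. One ring carries a bromine atom para to that link. The other ring carries the isocyanide group on the carbon next to the link, and that carbon is C4. In this group N9 is bonded to C4, and C7 stands at the open end, joined to N9 by a triple bond. N9 bears a formal positive charge and C7 a formal negative one. The product, `Brc1ccc(-c2cccc[c:4]2[C:7]#[N:9])cc1`, has the same two rings and the same bromine atom. At C4 it carries the cyano group, with C7 bonded to the ring and N9 at the open end, and the two atoms are again joined by a triple bond. The formal charges are gone. Every other bond in the drawing stays as it is, and the two atoms of the group have swapped their positions relative to C4.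

The calculation connects these two structures by a path. In how many stages does it run? Here the path runs in one stage.

To follow that path, the energies and bond orders need their terms. Barriers are counted from the minimum at the reactant end of the path; unless something else is named they are given in electronic energy, in the gas phase, at B3LYP-D3(BJ)/def2-SVP. The bond orders are of Wiberg's kind, in the IAO basis.

What stands at C4 in the stretch in which the bonds change? The two distances from that carbon to C7 and to N9 are the things to look at, each with its bond order. In the calculation, at 3% of the stretch of the path in which the bonds change the electronic energy at B3LYP-D3(BJ)/def2-SVP in the gas phase is 19.9 kcal/mol above the minimum at the reactant end of the path, with C4-C7 at 2.28 Å (bond order 0.05), C4-N9 at 1.43 Å (0.96).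

Where along that stretch does the transition state lie? Along the computed path, the transition state comes at 63% of the stretch of the path in which the bonds change, and judged by how far the bond changes have come, the transition state is late. Look next at the same two contacts at C4 in that structure. At 63% of the stretch of the path in which the bonds change the electronic energy at B3LYP-D3(BJ)/def2-SVP in the gas phase is 42.1 kcal/mol above the minimum at the reactant end of the path, with C4-C7 at 1.64 Å (bond order 0.69), C4-N9 at 1.79 Å (0.45). The point at 63% of that stretch is not the path's end: its energy stands 61.5 kcal/mol above the minimum at the product end of the path. The step comes with a reaction energy of -19.4 kcal/mol in electronic energy between the minima at the two ends of the path at B3LYP-D3(BJ)/def2-SVP in the gas phase.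

How high is the barrier of this step? The calculation gives a 42.1 kcal/mol barrier in electronic energy above the minimum at the reactant end of the path at B3LYP-D3(BJ)/def2-SVP in the gas phase. Beside it stands a 37.1 kcal/mol barrier in electronic energy above the minimum at the reactant end of the path at ωB97M-V/def2-TZVP//B3LYP-D3(BJ)/def2-SVP in the gas phase.

Do C4-C7 and C4-N9 change together, or one after the other? In the calculation, C4-C7 reaches half of its change at 53% of the stretch of the path in which the bonds change, and C4-N9 reaches half of its change at 57% of that stretch.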